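How high is the barrier of this step, and what becomes of that number as the kind of energy changes?

In `c1ccc([N+:3](=[CH2:2])[O-:7])cc1.C[C:9](C=O)=[CH2:4]>>C[C@:9]1(C=O)[O:7][N:3](c2ccccc2)[CH2:2][CH2:4]1`, the left partner has the methylene carbon C2 double-bonded to N3. N3 carries a phenyl group and a positive formal charge, and the negatively charged O7 is bonded to it. In the right partner, C9 carries a methyl group and a formyl group and is double-bonded to the methylene carbon C4. The step drawn here, read from left to right, is a 1,3-dipolar cycloaddition of a nitrone to an alkene. C2-C4 forms and O7-C9 forms. C2-N3 drops to a single bond, and C4-C9 drops to a single bond. The product `C[C@@]1(C=O)CCN(c2ccccc2)O1` has a five-membered ring with one oxygen and one nitrogen in it.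

The forecaster reasoned that the formyl group lowers the empty orbital of the alkene and that this eases the barrier. The quaternary centre forming at C9 and the lost conjugation of the enal should nudge the barrier up. The forecaster argued that trading two pi bonds for two sigma bonds and releasing the charge separation of the dipole makes the step strongly exothermic. The same quaternary centre and lost conjugation should trim that energy somewhat.

The setting, unless another is named: electronic energy, ωB97M-V/def2-TZVP//B3LYP-D3(BJ)/def2-SVP, the gas phase, with a barrier measured from the separated molecules. This step's numbers are for its exo transition state. The calculation gives a 7.5 kcal/mol barrier at ωB97M-V/def2-TZVP//B3LYP-D3(BJ)/def2-SVP in the gas phase, in electronic energy, above the separated molecules. On the height of the climb, the blind forecast of 13.0 kcal/mol for the barrier in electronic energy above the separated molecules at ωB97M-V/def2-TZVP//B3LYP-D3(BJ)/def2-SVP in the gas phase proved 5.5 kcal/mol too high.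

Zero-point energy is the next kind to consider, and with it the climb comes out as a 9.0 kcal/mol barrier at ωB97M-V/def2-TZVP//B3LYP-D3(BJ)/def2-SVP in the gas phase, in electronic energy with zero-point energy, above the separated molecules. Going from electronic energy to electronic energy with zero-point energy at B3LYP-D3(BJ)/def2-SVP in the gas phase raises the barrier, counted from the separated molecules, by 1.5 kcal/mol. Enthalpy brings an 8.5 kcal/mol barrier at ωB97M-V/def2-TZVP//B3LYP-D3(BJ)/def2-SVP in the gas phase, in enthalpy, above the separated molecules. Going from electronic energy to enthalpy at B3LYP-D3(BJ)/def2-SVP in the gas phase moves the barrier, counted from the separated molecules, by 1.0 kcal/mol: the two values count as about the same.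

The free energy of activation is the free-energy difference between the saddle point and the starting molecules, enthalpy minus temperature times entropy, for a chosen standard state. For this step the computed value is a 21.8 kcal/mol barrier at ωB97M-V/def2-TZVP//B3LYP-D3(BJ)/def2-SVP in the gas phase, in free energy (harmonic, 1 atm), above the separated molecules. Going from electronic energy to free energy (harmonic, 1 atm) at B3LYP-D3(BJ)/def2-SVP in the gas phase raises the barrier, counted from the separated molecules, by 14.3 kcal/mol. Treating the low modes separately brings a 22.6 kcal/mol barrier at ωB97M-V/def2-TZVP//B3LYP-D3(BJ)/def2-SVP in the gas phase, in free energy (low modes after Grimme, 1 atm), above the separated molecules. A change of standard state then brings a 19.9 kcal/mol barrier at ωB97M-V/def2-TZVP//B3LYP-D3(BJ)/def2-SVP in the gas phase, in free energy (harmonic, 1 M), above the separated molecules. Both treatments at once yield a 20.7 kcal/mol barrier at ωB97M-V/def2-TZVP//B3LYP-D3(BJ)/def2-SVP in the gas phase, in free energy (low modes after Grimme, 1 M), above the separated molecules.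

The step ends in the ring product. The path has a reaction energy of -30.3 kcal/mol at ωB97M-V/def2-TZVP//B3LYP-D3(BJ)/def2-SVP in the gas phase, in electronic energy, between the minima at the two ends of the path. The geometry method has a reaction energy of -24.7 kcal/mol at B3LYP-D3(BJ)/def2-SVP in the gas phase, in electronic energy, between the minima at the two ends of the path. The relaxed molecules show a reaction energy of -36.3 kcal/mol at ωB97M-V/def2-TZVP//B3LYP-D3(BJ)/def2-SVP in the gas phase, in electronic energy, between the separate, relaxed molecules of the two sides. The blind forecast of -31.0 kcal/mol for the reaction energy in electronic energy between the separate, relaxed molecules of the two sides at ωB97M-V/def2-TZVP//B3LYP-D3(BJ)/def2-SVP in the gas phase proved 5.3 kcal/mol too high.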